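On seeing the structures, the forecaster thought of two small fused rings that should both want to open. Let us put the drawing on the board ourselves. The reactant is `N#C[C@H:7]1C[C@@H:4]2[N:5]1[CH2:9]2`: a four-membered ring that holds C7, a methylene carbon, C4 and N5, and a three-membered ring of C4, N5 and C9, the two sharing the bond between C4 and N5. The cyano group stands on C7. The product is `N#C[C@H:7]1C[C@H:4]1[N:5]=[CH2:9]`. Between these two pictures C7-C4 forms, C4-C9 breaks and C7-N5 breaks, and C9 is the methylene end of a carbon-nitrogen double bond in the product. The four reacting atoms make a ring of four at the transition state.

Now the reasoning of the forecast. The forecaster reasoned that opening both rings should give a large driving force, and it reasoned that this should pull the barrier down. The forecaster argued that the cyano group would stabilise whatever charge or radical character builds on C7 as its bond to nitrogen lengthens, so that this bond should loosen easily. It reasoned that nitrogen could take up the emerging density and turn it into the double bond to C9. Against that, the forecaster judged that moving a saturated carbon from nitrogen to carbon with two bonds breaking at once should cost a good deal. For the geometry, the forecaster pictured C4-C9 stretched well beyond a normal single bond, and it pictured the new C7-C4 contact as still long. The forecaster concluded that the transition state would be central.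

We turn to the calculation.

Bond orders (Wiberg, IAO basis) and IAO charges are ours, at B3LYP-D3(BJ)/def2-SVP on the geometries of the data set of Grambow, Pattanaik and Green, as is any energy named at that level. The saddle point and the energies at B97-D3/def2-mSVP are that set's own: electronic energies in the gas phase, each side as the set optimised it. The set checked that the motion of the imaginary mode fits the bonds that change, and it reports no path followed down from the saddle point.

We look at the geometry of the saddle point, and the calculation gives 1.74 Å for C7-C4 and 1.54 Å for C4-C9 and 2.25 Å for C7-N5 at the transition state. For reference on the breaking bonds, the calculation gives a C4-C9 distance of 1.48 Å in the reactant and a C7-N5 distance of 1.53 Å. For the new bond it gives a C7-C4 distance of 1.54 Å in the product. The bond orders speak to the same three bonds: the calculation gives a C7-C4 bond order of 0.58 at the transition state, a C4-C9 bond order of 0.82 and a C7-N5 bond order of 0.20. The bond from C9 to nitrogen is the fourth to ask about, and here we find a C9-N5 bond order of 1.22. On how far each has come: C7-C4 has made 65% of its change in bond order, and C4-C9 has made 18% of its change in bond order. For the bond to nitrogen, C7-N5 has made 80% of its change in bond order. On the two bonds at C4: at the transition state, C4-C9 is less advanced than C7-C4. On the two breaking bonds: at the transition state, C7-N5 is further along than C4-C9. And over all three, on average the three forming and breaking bonds stand at 54% of their change in bond order at the transition state.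

What happens to the charge on nitrogen? The calculation gives -0.30 e on N5 in the reactant and -0.44 e on N5 at the transition state. On the carbon that bears the cyano group it gives -0.04 e on C7 in the reactant and -0.03 e on C7 at the transition state.

Now the energies. The calculation gives a 65.2 kcal/mol barrier above the reactant. Between the two sides it gives a reaction energy of -16.1 kcal/mol. For the way back we have a reverse barrier of 81.3 kcal/mol above the product.

That leaves the verdicts, item by item. On the position of the saddle point: the blind forecast that the transition state would be central holds: the saddle point is central. On the new carbon-carbon bond: the blind forecast of 2.20 Å for C7-C4 at the transition state came out 0.46 Å too long. On the bond of the three-membered ring: the forecast of 2.05 Å for C4-C9 came out 0.51 Å too long. On the height: the blind forecast of 34.0 kcal/mol for the barrier came out 31.2 kcal/mol too low.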